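I look at the drawing first: `CC(=O)/[CH:9]=[CH:7]/[CH:1]=[CH:4]/CCC[CH:2]=[CH2:3]>>CC(=O)[C@@H:9]1[CH2:3][C@H:2]2CCC[C@@H:4]2[CH:1]=[CH:7]1`. C9 carries the carbonyl group with its methyl. C9 and C7 are joined by a double bond, C7 is singly bonded to C1, and C1 and C4 are joined by a second double bond. C4 carries a chain of three methylene carbons. That chain ends at C2, and C2 is double-bonded to the methylene end C3.

Now I read the changes. Two bonds form, C4-C2 and C9-C3. C1-C7 rises to a double bond. C4-C1, C7-C9 and C2-C3 each drop to a single bond. As drawn, from left to right, this step is an intramolecular Diels-Alder reaction. The product has a six-membered ring and a five-membered ring sharing one edge. At the saddle point I follow, the ring fusion is trans.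

What should it cost? The forecaster reasoned that the diene must twist to s-cis about C7-C1 at a conformational cost. It thought the carbonyl group on C9 should make the diene a poorer partner for an unactivated alkene. The forecaster argued that the tether should ease the organizational cost. The forecaster expected a trans fusion to force an awkward arrangement of the tether. It judged that this should push the barrier above that of a relaxed bimolecular addition. The forecaster expected the exchange of pi bonds for sigma bonds to be strongly exothermic. It reasoned that the new ring and the lost conjugation of the carbonyl group should take some of that back.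

I want numbers now. Convention first. Unless something else is named, an energy here is an electronic energy at ωB97M-V/def2-TZVP on geometries from B3LYP-D3(BJ)/def2-SVP in the gas phase and a barrier is counted from the reactant at its lowest located minimum.

How high is the saddle point? The calculation gives a barrier of 27.5 kcal/mol above the reactant at its lowest located minimum, in electronic energy at ωB97M-V/def2-TZVP//B3LYP-D3(BJ)/def2-SVP in the gas phase. The blind forecast of 28.0 kcal/mol for the barrier in electronic energy above the reactant at its lowest located minimum at ωB97M-V/def2-TZVP//B3LYP-D3(BJ)/def2-SVP in the gas phase came out 0.5 kcal/mol too high, which counts as a hit.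

Now I move the starting point. The same saddle point also has a barrier of 23.3 kcal/mol above the minimum at the reactant end of the path, in electronic energy at ωB97M-V/def2-TZVP//B3LYP-D3(BJ)/def2-SVP in the gas phase.

Next I change the level of theory. Keeping the structures of the saddle point and of the minima on both sides as B3LYP-D3(BJ)/def2-SVP gave them, the barrier in electronic energy above the reactant at its lowest located minimum in the gas phase is 23.1 kcal/mol at B3LYP-D3(BJ)/def2-SVP, 24.6 kcal/mol at M06-2X/6-31G(d), 20.5 kcal/mol at PBE0-D3(BJ)/def2-SVP, 26.2 kcal/mol at ωB97X-D/def2-SVP and 27.5 kcal/mol at ωB97M-V/def2-TZVP.

I take the shifts one at a time. In electronic energy in the gas phase, the change from B3LYP-D3(BJ)/def2-SVP to M06-2X/6-31G(d)//B3LYP-D3(BJ)/def2-SVP raises the barrier, counted from the reactant at its lowest located minimum, by 1.5 kcal/mol. Now the second shift. In electronic energy in the gas phase, the change from B3LYP-D3(BJ)/def2-SVP to PBE0-D3(BJ)/def2-SVP//B3LYP-D3(BJ)/def2-SVP lowers the barrier, counted from the reactant at its lowest located minimum, by 2.6 kcal/mol. And the third. In electronic energy in the gas phase, the change from B3LYP-D3(BJ)/def2-SVP to ωB97X-D/def2-SVP//B3LYP-D3(BJ)/def2-SVP raises the barrier, counted from the reactant at its lowest located minimum, by 3.1 kcal/mol.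

Where does the step lead? The step ends with a -30.7 kcal/mol reaction energy between the reactant and the product, each at its lowest located minimum, in electronic energy at ωB97M-V/def2-TZVP//B3LYP-D3(BJ)/def2-SVP in the gas phase. The blind forecast of -36.0 kcal/mol for the reaction energy in electronic energy between the reactant and the product, each at its lowest located minimum at ωB97M-V/def2-TZVP//B3LYP-D3(BJ)/def2-SVP in the gas phase came out 5.3 kcal/mol too low. The path itself has a -34.8 kcal/mol reaction energy between the minima at the two ends of the path, in electronic energy at ωB97M-V/def2-TZVP//B3LYP-D3(BJ)/def2-SVP in the gas phase. The geometry's own level has a -29.5 kcal/mol reaction energy between the minima at the two ends of the path, in electronic energy at B3LYP-D3(BJ)/def2-SVP in the gas phase.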